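Start with what sits at the reacting atoms in `CC(C)(C)[C:2](=O)[O:9]/[C:8](C)=[CH:6]\[C:1](C(F)(F)F)=[O:5]>>CC(C)(C)[C:2](=O)[O:5]/[C:1](C(F)(F)F)=[CH:6]\[C:8](C)=[O:9]`. What does C2 carry? C2 is the carbonyl carbon of the ester, with a tert-butyl group, its carbonyl oxygen and the single-bonded oxygen O9 on it. O9 is bonded to C8, and C8 bears a methyl group and stands in a double bond to C6. C6 carries one hydrogen and is joined to C1. C1 bears a trifluoromethyl group and the ketone oxygen O5. You can trace the open chain O9, C8, C6, C1, O5 with your finger: five atoms, and neither molecule as drawn holds a ring. As drawn, from left to right, this step is a 1,5-shift of an acyl group between the two oxygens of an enol ester of a 1,3-dicarbonyl compound.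

Which bonds change, then? At the acyl carbon, O5-C2 forms and O9-C2 breaks, one bond made and one lost, and C2 keeps its tert-butyl group and its carbonyl oxygen. What happens along the chain? C8-O9 rises to a double bond, and C8, still bearing its methyl group, is now a ketone carbon. C6-C8 drops to a single bond and C1-C6 rises to a double bond, with C6 still carrying its hydrogen. O5-C1 drops to a single bond, and C1, with its trifluoromethyl group, is now the enol carbon that bears the ester oxygen O5. The product you have then is `CC(=O)/C=C(\OC(=O)C(C)(C)C)C(F)(F)F`.

Both barriers are electronic energies in the gas phase, counted from the reactant at its lowest located minimum, on geometries from B3LYP-D3(BJ)/def2-SVP. At B3LYP/def2-SVP this step's barrier is 12.8 kcal/mol, at B3LYP-D3(BJ)/def2-SVP 12.2 kcal/mol: a move by -0.6 kcal/mol. Its class, 160 steps computed alike, has a median of -0.1 kcal/mol for that change, with eight of ten from -1.7 kcal/mol to +0.3 kcal/mol: this step lies inside that span. A small median move, -0.1 kcal/mol: on a next step of this class computed alike allow for 1.6 kcal/mol around the barrier at B3LYP/def2-SVP with the median added: so near the sum came to the barrier at B3LYP-D3(BJ)/def2-SVP in eight of ten or more of these steps. On this step itself 12.8 kcal/mol with the median added gives 12.7 kcal/mol, 0.5 kcal/mol from the 12.2 kcal/mol at B3LYP-D3(BJ)/def2-SVP: within that allowance.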